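In `N#C[C:2]1=[CH:1][C@H:5]2[CH2:9][CH2:11][C@@H:10]1[C:7]([N+](=O)[O-])=[C:4]2C(F)(F)F>>N#C[c:2]1[cH:10][c:7]([N+](=O)[O-])[c:4](C(F)(F)F)[cH:5][cH:1]1.[CH2:11]=[CH2:9]`, the two bridgehead carbons C5 and C10 carry the bonds that break, C5-C9 and C10-C11. C10 stands next to C2, which bears the cyano group, and next to C7, which bears the nitro group. C5 stands next to C4, which bears the trifluoromethyl group, and next to C1, which bears a hydrogen. The bridge between C5 and C10 consists of the two methylene groups C9 and C11. Loss of this bridge leaves the six-membered ring of C1, C2, C10, C7, C4 and C5 as an arene with three substituents, and C11-C9 rises to a double bond in the ethene that departs. The step drawn here, read from left to right, is a retro-Diels-Alder loss of an alkene from a bicyclooctadiene to an arene.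

The saddle point and the minima on both sides were optimised at B3LYP-D3(BJ)/def2-SVP in gas phase, and every other level named here is a single point on those geometries. How high is the barrier at each level? What energy separates the two sides of the reaction? How far does each barrier stand from the one at the geometry's own level? For the energies that answer these questions, the level is B3LYP-D3(BJ)/def2-SVP in the gas phase and the energies are given in electronic energy, unless something else is named; a barrier is counted from the reactant at its lowest located minimum. For the saddle point at which C5-C9 and C10-C11 break, on the geometries optimised at B3LYP-D3(BJ)/def2-SVP, the saddle point's and those of the minima on both sides, the barrier in electronic energy above the reactant at its lowest located minimum in the gas phase comes to 29.0 kcal/mol at B3LYP-D3(BJ)/def2-SVP, 30.1 kcal/mol at B3LYP/6-31G(d), 28.7 kcal/mol at B3LYP-D3(BJ)/6-31G(d), 32.7 kcal/mol at M06-2X/6-311+G(d,p), 35.4 kcal/mol at PBE0-D3(BJ)/def2-SVP and 35.5 kcal/mol at ωB97M-V/def2-TZVP.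

Now the two sides of the reaction, the bicyclic reactant on one and the arene with ethene on the other. At the geometry's own level, the calculation assigns them a reaction energy of 5.5 kcal/mol between the separate, relaxed molecules of the two sides, in electronic energy at B3LYP-D3(BJ)/def2-SVP in the gas phase. The same structures then give a reaction energy of -2.1 kcal/mol between the separate, relaxed molecules of the two sides, in electronic energy at B3LYP/6-31G(d)//B3LYP-D3(BJ)/def2-SVP in the gas phase. Next in the series comes a reaction energy of 5.5 kcal/mol between the separate, relaxed molecules of the two sides, in electronic energy at B3LYP-D3(BJ)/6-31G(d)//B3LYP-D3(BJ)/def2-SVP in the gas phase. The series continues with a reaction energy of 7.5 kcal/mol between the separate, relaxed molecules of the two sides, in electronic energy at M06-2X/6-311+G(d,p)//B3LYP-D3(BJ)/def2-SVP in the gas phase. The two remaining levels give a reaction energy of 15.8 kcal/mol between the separate, relaxed molecules of the two sides, in electronic energy at PBE0-D3(BJ)/def2-SVP//B3LYP-D3(BJ)/def2-SVP in the gas phase and a reaction energy of 8.2 kcal/mol between the separate, relaxed molecules of the two sides, in electronic energy at ωB97M-V/def2-TZVP//B3LYP-D3(BJ)/def2-SVP in the gas phase.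

The barriers can now be set against the geometry's own level, in the same order. Taking the levels one at a time, from B3LYP-D3(BJ)/def2-SVP to B3LYP/6-31G(d)//B3LYP-D3(BJ)/def2-SVP the barrier, counted from the reactant at its lowest located minimum, rises by 1.1 kcal/mol; both barriers are in electronic energy in the gas phase. For the next level, from B3LYP-D3(BJ)/def2-SVP to B3LYP-D3(BJ)/6-31G(d)//B3LYP-D3(BJ)/def2-SVP the barrier, counted from the reactant at its lowest located minimum, moves by 0.3 kcal/mol, which counts as about the same; both barriers are in electronic energy in the gas phase. The third level in the series gives this step: from B3LYP-D3(BJ)/def2-SVP to M06-2X/6-311+G(d,p)//B3LYP-D3(BJ)/def2-SVP the barrier, counted from the reactant at its lowest located minimum, rises by 3.7 kcal/mol; both barriers are in electronic energy in the gas phase. Then, from B3LYP-D3(BJ)/def2-SVP to PBE0-D3(BJ)/def2-SVP//B3LYP-D3(BJ)/def2-SVP the barrier, counted from the reactant at its lowest located minimum, rises by 6.4 kcal/mol; both barriers are in electronic energy in the gas phase. Finally, from B3LYP-D3(BJ)/def2-SVP to ωB97M-V/def2-TZVP//B3LYP-D3(BJ)/def2-SVP the barrier, counted from the reactant at its lowest located minimum, rises by 6.5 kcal/mol; both barriers are in electronic energy in the gas phase.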